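`[CH:2]#[N+:6][O-:1].CC[CH:4]=[S:7]`

What does putting an ethyl group on C4 in place of hydrogen do to this ring closure?

Let us begin with the bonds, using the ethyl member, `[CH:2]#[N+:6][O-:1].CC[CH:4]=[S:7]>>CC[C@@H:4]1[O:1][N:6]=[CH:2][S:7]1`. C2-S7 and O1-C4 are the two that form. S7-C4 drops to a single bond, and C2-N6, drawn triple in `[CH:2]#[N+:6][O-:1]`, is drawn double in the product. Read round the new ring and you meet C4, O1, N6, C2 and S7, five atoms, with C4 joined to both O1 and S7. The hydrogen member, `[CH:2]#[N+:6][O-:1].[CH2:4]=[S:7]>>[CH:2]1=[N:6][O:1][CH2:4][S:7]1`, changes the same bonds, and both members start from the same `C#[N+][O-]`.

Now look at what differs. The partner `CC[CH:4]=[S:7]` carries an ethyl group on C4, and the partner `[CH2:4]=[S:7]` carries a hydrogen there. That position is no bystander: C4 is an atom that takes on a new bond, O1-C4, and it also belongs to S7-C4. The other new bond, C2-S7, ends at C2, one atom beyond S7 as you walk away from the group. Two things are open. How high is the barrier in each member? And how far have C2-S7 and O1-C4 come at the transition state, where the reacting atoms form a ring of five atoms?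

Before any energy, a convention: barriers are counted from the separated molecules; unless something else is named they are given in electronic energy, in the gas phase, at ωB97M-V/def2-TZVP//B3LYP-D3(BJ)/def2-SVP. With that settled, take the barrier. In the calculation, from the hydrogen member to the ethyl member the barrier in electronic energy above the separated molecules at ωB97M-V/def2-TZVP//B3LYP-D3(BJ)/def2-SVP in the gas phase goes up by 1.5 kcal/mol, from 3.4 kcal/mol to 4.9 kcal/mol.

Next, the transition states. The group stands on C4. The bond to ask about next is O1-C4, and then C2-S7. To speak of how far a bond has come we need a measure: bond orders are Wiberg bond orders in the IAO basis, at B3LYP-D3(BJ)/def2-SVP. What share of its change in bond order has each bond made in each member, and how evenly do the two move? Set side by side, the two members are about the same in the mean share of their change in bond order that the two forming bonds have made, the share of its change in bond order that C2-S7 has made, the share of its change in bond order that O1-C4 has made and the synchronicity, all at the transition state. As for the position of the saddle point along the path, the transition state is early in both members.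

Where does the step end, once the ring is closed? For the finished rings, the reaction energy in electronic energy between the separate, relaxed molecules of the two sides at ωB97M-V/def2-TZVP//B3LYP-D3(BJ)/def2-SVP in the gas phase for the hydrogen member, -49.9 kcal/mol, and that for the ethyl member, -49.1 kcal/mol, are about the same.

The calculation also carries a second pair of barriers to set beside the first: the barrier in electronic energy above the separated molecules at B3LYP-D3(BJ)/def2-SVP in the gas phase for the hydrogen member, 0.1 kcal/mol, and that for the ethyl member, 1.0 kcal/mol, are about the same.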